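I start with what is drawn. The starting molecule `Clc1cccc([C@H]2C=CC2)c1` holds a four-membered ring with one double bond. An aryl ring hangs on that small ring, and it carries a chlorine in the meta position. With labels it is `Clc1cccc([C@H:2]2[CH:4]=[CH:8][CH2:3]2)c1`. C2 bears the aryl ring and one hydrogen. C4 is the neighbour of C2, and C4 is doubly bonded to C8. C3 is a methylene group that joins C8 back to C2. So the aryl ring sits directly on a reacting atom.

What must change? C2-C3 breaks. C2-C4 rises to a double bond. C8-C3 rises to a double bond. C4-C8 drops to a single bond. The small ring opens to a diene, and the aryl ring ends up on its end carbon, C2.

Now the fork. Both paths change these same bonds. What separates them is the arrangement at the C2-C4 double bond. The E-alkene path is `Clc1cccc([C@H:2]2[CH:4]=[CH:8][CH2:3]2)c1>>Clc1cccc(/[CH:2]=[CH:4]/[CH:8]=[CH2:3])c1`, and it ends at `C=C/C=C/c1cccc(Cl)c1`. The Z-alkene path is `Clc1cccc([C@@H:2]2[CH:4]=[CH:8][CH2:3]2)c1>>Clc1cccc(/[CH:2]=[CH:4]\[CH:8]=[CH2:3])c1`, and it ends at `C=C/C=C\c1cccc(Cl)c1`. The starting molecules drawn for the two paths are mirror images, but either enantiomer can take either path. In the E-alkene, the aryl ring and the rest of the diene stand on opposite sides of that double bond. In the Z-alkene, they stand on the same side.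

The forecaster pictured the aryl ring turning outward on the E-alkene path and inward on the Z-alkene path. The forecaster mistakenly reasoned that inward rotation would sweep the ring past the hydrogen on C8; that hydrogen points away, and the ring turns toward the C3 methylene group instead. The forecaster thought that the filled pi orbital of the ring would repel the density of the breaking bond. The forecaster argued that outward rotation would avoid both penalties and that the ring would begin to conjugate at C2. The forecaster expected that the E-alkene path would have the lower barrier. The forecaster reasoned that a twist of the aryl ring should ease its supposed contact with the C8 hydrogen, and that this would temper the gap between the two barriers.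

Energies next: energies are given in electronic energy at ωB97M-V/def2-TZVP//B3LYP-D3(BJ)/def2-SVP in the gas phase, unless something else is named, and a barrier is counted from the reactant at its lowest located minimum. On the direction of the gap, the blind forecast that the E-alkene path would have the lower barrier holds: the barrier in electronic energy above the reactant at its lowest located minimum at ωB97M-V/def2-TZVP//B3LYP-D3(BJ)/def2-SVP in the gas phase on the E-alkene path, 31.5 kcal/mol, is lower than that on the Z-alkene path, 39.6 kcal/mol. The blind forecast of 6.0 kcal/mol for the gap by which the E-alkene path would lie below the other, both barriers taken in electronic energy above the reactant at its lowest located minimum at ωB97M-V/def2-TZVP//B3LYP-D3(BJ)/def2-SVP in the gas phase, came out 2.1 kcal/mol too small. The E-alkene path is favoured over the Z-alkene path, of the paths computed, and the barrier in electronic energy above the reactant at its lowest located minimum at ωB97M-V/def2-TZVP//B3LYP-D3(BJ)/def2-SVP in the gas phase of the E-alkene path lies 8.1 kcal/mol below that of the Z-alkene path.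

I commit to those barriers and go back to the saddle points. The bond to ask about on both paths is C2-C3. The bond orders are of Wiberg's kind, in the IAO basis, at B3LYP-D3(BJ)/def2-SVP. How long is it at each saddle point? C2-C3 at the Z-alkene transition state, 2.20 Å, is longer than that bond at the E-alkene transition state, 2.15 Å. How far has it come in bond order? The share of its change in bond order that C2-C3 has made at the Z-alkene transition state, 46%, and that at the E-alkene transition state, 45%, are about the same. Where do the two saddle points stand on their paths? The transition state is central in both paths.

I turn to the two dienes at the ends of the paths. The reaction energy in electronic energy between the separate, relaxed molecules of the two sides at ωB97M-V/def2-TZVP//B3LYP-D3(BJ)/def2-SVP in the gas phase on the Z-alkene path, -9.2 kcal/mol, is higher than that on the E-alkene path, -11.6 kcal/mol. One last comparison remains. The barrier in electronic energy above the reactant at its lowest located minimum at B3LYP-D3(BJ)/def2-SVP in the gas phase on the E-alkene path, 27.6 kcal/mol, is lower than that on the Z-alkene path, 35.4 kcal/mol.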